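`N[C:9](=O)[CH2:8]/[CH:7]=[O+:4]\[NH-:3]`

Student: When the amide carbon in this molecule moves over to nitrogen, what actually happens along the way, and how high is the hill?

Tutor: Let us begin with the bonds. N3-C9 forms, and C9-C8 breaks. Those are the two changes of connectivity, and they can be read directly from the drawn reaction, `N[C:9](=O)[CH2:8]/[CH:7]=[O+:4]\[NH-:3]>>N[C:9](=O)[NH:3][O:4][CH:7]=[CH2:8]`. In the reactant `[NH-:3]/[O+:4]=[CH:7]\[CH2:8][C:9](N)=O`, C9 is the carbonyl carbon of a primary amide group and it is attached to the methylene carbon C8. C8 is attached to C7, C7 is doubly bonded to the positively charged O4, and O4 carries the negatively charged N3. In the product `[CH2:8]=[CH:7][O:4][NH:3][C:9](N)=O`, C9 sits on N3, the formal charges are gone, and the chain N3, O4, C7, C8 ends in a vinyl group. Along with the two main changes, C7-C8 rises to a double bond, and C7-O4 drops to a single bond.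

Count the atoms that take part: N3, O4, C7, C8 and C9. At the transition state the reacting atoms form a ring of five atoms, with C9 passing from one end of the chain to the other.

That leaves several things open. How high is the barrier? Where on the path does the transition state lie? And at that place, which of N3-C9 and C9-C8 has come further?

Two conventions are needed for what comes next. On the energies, barriers are counted from the minimum at the reactant end of the path; unless something else is named they are given in electronic energy, in the gas phase, at B3LYP-D3(BJ)/def2-SVP. On the bonds, by bond order is meant the Wiberg bond order in the IAO basis, by charge the IAO charge.

Now walk the path from the reactant end, and keep your eye on C9 and its two partners, N3 on one side and C8 on the other. Near the top of the hill, 26% into the stretch of the path in which the bonds change, the electronic energy at B3LYP-D3(BJ)/def2-SVP in the gas phase stands at 23.2 kcal/mol above the minimum at the reactant end of the path; N3-C9 is 1.84 Å long (bond order 0.49), C9-C8 is 1.74 Å long (0.68).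

The location of the saddle point is our next question, and the calculation finds that the transition state lies at 30% of the stretch of the path in which the bonds change. As a verdict on its character, judged by how far the bond changes have come, the transition state is central. For the two bonds to C9, at the transition state, N3-C9 is further along than C9-C8. As to the overall form of the profile, the path has a single stage.

The height of the hill comes out as a 23.7 kcal/mol barrier in electronic energy above the minimum at the reactant end of the path at B3LYP-D3(BJ)/def2-SVP in the gas phase. A second calculation on the same geometries yields an 18.7 kcal/mol barrier in electronic energy above the minimum at the reactant end of the path at ωB97M-V/def2-TZVP//B3LYP-D3(BJ)/def2-SVP in the gas phase.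

Finally, look at the far end of the path, where C9 has only N3 left as its partner and C8 has become the terminal carbon of the vinyl group: 100% into the stretch of the path in which the bonds change, the electronic energy at B3LYP-D3(BJ)/def2-SVP in the gas phase stands at 20.4 kcal/mol below the minimum at the reactant end of the path; N3-C9 is 1.46 Å long (bond order 0.94), C9-C8 is 2.93 Å long (0.01).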